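What comes apart in this lactone, and how far does its barrier depend on the kind of calculation?

Start with the groups on the reacting atoms, as the drawing has them: `COC[C@:7]1(c2ccccc2)[CH2:2][C:9](=O)[O:8]1>>COC[C:7](c1ccccc1)=[O:8].O=[C:9]=[CH2:2]`. The step drawn here, read from left to right, is a [2+2] cycloreversion of a beta-lactone to a ketene and a carbonyl compound. The reactant holds a four-membered ring of C7, C2, C9 and O8. C7 bears a phenyl group and a methoxymethyl group, and within the ring it is joined to C2 and O8. With four different groups around it, C7 is a stereocentre. C2 is a ring methylene: it bears two hydrogens and stands between C7 and C9. C9 is the carbonyl carbon of the lactone: it carries an oxygen outside the ring by a double bond and is tied to the ring oxygen O8. The methoxy oxygen sits on the methylene of the methoxymethyl group, next to C7, and neither it nor the phenyl ring has a bond that changes.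

Two bonds of the ring break: C2-C7 and O8-C9. These are opposite sides of the ring, so the molecule parts into two fragments. The other two ring bonds stay: C2-C9 rises to a double bond, and C7-O8 rises to a double bond. One product is the ketone `COC[C:7](=[O:8])c1ccccc1`, in which C7 bears O8 as its carbonyl oxygen beside the phenyl and methoxymethyl groups, and the stereocentre is gone. The other is ketene, `[CH2:2]=[C:9]=O`, in which C9 keeps its carbonyl oxygen and C2 is a methylene end.

Barriers from the reactant at its lowest located minimum, in electronic energy, in the gas phase, on geometries optimised at B3LYP-D3(BJ)/def2-SVP. From M06-2X/def2-TZVP to ωB97M-V/def2-TZVP this step's barrier goes from 54.2 kcal/mol to 55.4 kcal/mol: by +1.2 kcal/mol. In its class, 164 steps computed alike, the same change comes to +0.7 kcal/mol in the median and to between +0.1 kcal/mol and +1.6 kcal/mol in eight of ten: this step lies inside that span. For a next step of this class computed alike: add the class's median to the barrier at M06-2X/def2-TZVP and allow for 0.9 kcal/mol: in eight of ten or more of these steps the sum lay that near the barrier at ωB97M-V/def2-TZVP. For this step the sum is 54.9 kcal/mol and the barrier at ωB97M-V/def2-TZVP 55.4 kcal/mol: 0.5 kcal/mol apart, within the allowance; with nothing added the two barriers lie 1.2 kcal/mol apart; this step is one of the 164 steps counted.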